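`CC(=O)[C:7]#[N+:4][N-:8]C.c1cncc([C:1]#[CH:6])c1`

The question is how high the barrier of this step is, and how that number depends on the kind of energy and the level of theory. In the dipole an acetyl group sits on C7 and a methyl group on N8, with N4 between these two atoms; in the alkyne a pyridyl ring sits on C1 and a hydrogen on C6. The reaction as drawn is `CC(=O)[C:7]#[N+:4][N-:8]C.c1cncc([C:1]#[CH:6])c1>>CC(=O)[c:7]1[n:4][n:8](C)[cH:6][c:1]1-c1cccnc1`. The step drawn here, read from left to right, is a 1,3-dipolar cycloaddition of a nitrile imine to an alkyne. C7-C1 and N8-C6 are the two new bonds, and at the transition state the reacting atoms form a ring of five atoms. In the pyrazole drawn on the right, the acetyl group stands on C7, the methyl group on N8 and the pyridyl ring on C1, next to C7.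

The forecaster reasoned that the acetyl group on C7 should make the dipole the more electrophilic partner. It reasoned that the pyridyl group on the alkyne should leave the two partners reasonably matched. The forecaster judged that the high energy of the dipole should keep the barrier down. The forecaster reasoned that turning two pi bonds into two sigma bonds and a new pyrazole ring should release a great deal of energy.

Unless the sentence names something else, read every energy as electronic energy at ωB97M-V/def2-TZVP on geometries from B3LYP-D3(BJ)/def2-SVP in the gas phase and every barrier as measured from the complex of the two partners. The calculation finds a barrier of 15.2 kcal/mol above the complex of the two partners, in electronic energy at ωB97M-V/def2-TZVP//B3LYP-D3(BJ)/def2-SVP in the gas phase. The blind forecast of 13.0 kcal/mol for the barrier in electronic energy above the complex of the two partners at ωB97M-V/def2-TZVP//B3LYP-D3(BJ)/def2-SVP in the gas phase turned out 2.2 kcal/mol too low.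

Now the kind of energy. Zero-point energy brings a barrier of 15.0 kcal/mol above the complex of the two partners, in electronic energy with zero-point energy at ωB97M-V/def2-TZVP//B3LYP-D3(BJ)/def2-SVP in the gas phase. At B3LYP-D3(BJ)/def2-SVP in the gas phase, electronic energy with zero-point energy in place of electronic energy moves the barrier, counted from the complex of the two partners, by 0.2 kcal/mol: the two values count as about the same. Enthalpy gives a barrier of 14.2 kcal/mol above the complex of the two partners, in enthalpy at ωB97M-V/def2-TZVP//B3LYP-D3(BJ)/def2-SVP in the gas phase. The next quantity is the one that enters the rate of a step: the height of the saddle point once thermal and entropy terms are counted. The harmonic treatment gives a barrier of 17.8 kcal/mol above the complex of the two partners, in free energy (harmonic, 1 atm) at ωB97M-V/def2-TZVP//B3LYP-D3(BJ)/def2-SVP in the gas phase. The other standard state gives a barrier of 17.8 kcal/mol above the complex of the two partners, in free energy (harmonic, 1 M) at ωB97M-V/def2-TZVP//B3LYP-D3(BJ)/def2-SVP in the gas phase. At B3LYP-D3(BJ)/def2-SVP in the gas phase, free energy (harmonic, 1 atm) in place of electronic energy raises the barrier, counted from the complex of the two partners, by 2.6 kcal/mol. The treatment of the low modes comes next, with a barrier of 16.6 kcal/mol above the complex of the two partners, in free energy (low modes after Grimme, 1 atm) at ωB97M-V/def2-TZVP//B3LYP-D3(BJ)/def2-SVP in the gas phase. Its companion for the other standard state is a barrier of 16.6 kcal/mol above the complex of the two partners, in free energy (low modes after Grimme, 1 M) at ωB97M-V/def2-TZVP//B3LYP-D3(BJ)/def2-SVP in the gas phase. At B3LYP-D3(BJ)/def2-SVP in the gas phase, free energy (low modes after Grimme, 1 atm) in place of electronic energy raises the barrier, counted from the complex of the two partners, by 1.4 kcal/mol.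

Now the level of theory. One set of structures, the saddle point and the minima on both sides as optimised at B3LYP-D3(BJ)/def2-SVP, gives a barrier in electronic energy above the complex of the two partners in the gas phase of 13.5 kcal/mol at B3LYP-D3(BJ)/def2-SVP, 16.6 kcal/mol at M06-2X/6-311+G(d,p), 15.7 kcal/mol at M06-2X/6-31G(d), 17.3 kcal/mol at M06-2X/def2-TZVP and 15.2 kcal/mol at ωB97M-V/def2-TZVP. Three of these values can be set against the value from the level of the geometries. To begin, with B3LYP-D3(BJ)/def2-SVP as the reference, M06-2X/6-31G(d)//B3LYP-D3(BJ)/def2-SVP gives a barrier, counted from the complex of the two partners, that is 2.2 kcal/mol higher, in electronic energy in the gas phase. Next, with B3LYP-D3(BJ)/def2-SVP as the reference, M06-2X/6-311+G(d,p)//B3LYP-D3(BJ)/def2-SVP gives a barrier, counted from the complex of the two partners, that is 3.1 kcal/mol higher, in electronic energy in the gas phase. Then, with B3LYP-D3(BJ)/def2-SVP as the reference, M06-2X/def2-TZVP//B3LYP-D3(BJ)/def2-SVP gives a barrier, counted from the complex of the two partners, that is 3.8 kcal/mol higher, in electronic energy in the gas phase.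

The path ends in the pyrazole `CC(=O)c1nn(C)cc1-c1cccnc1`. The step has a reaction energy that comes to -107.3 kcal/mol between the minima at the two ends of the path, in electronic energy at ωB97M-V/def2-TZVP//B3LYP-D3(BJ)/def2-SVP in the gas phase. The blind forecast of -68.0 kcal/mol for the reaction energy in electronic energy between the minima at the two ends of the path at ωB97M-V/def2-TZVP//B3LYP-D3(BJ)/def2-SVP in the gas phase turned out 39.3 kcal/mol too high. The other level gives a reaction energy that comes to -103.9 kcal/mol between the minima at the two ends of the path, in electronic energy at B3LYP-D3(BJ)/def2-SVP in the gas phase.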